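In `c1coc([C:3]#[CH:4])c1.C[BH:1]C>>C[B:1](C)/[CH:4]=[CH:3]/c1ccco1` the bonds to be made are C4-B1, which ties boron to the terminal alkyne carbon, and C3-H1, which hands H1 to the inner alkyne carbon; the bond to be broken is B1-H1, which holds H1 on boron. The alkyne is an ethynylfuran: a five-membered furan ring with one oxygen, its ethynyl group standing on the ring carbon next to that oxygen. The furan ring carries no group other than the ethynyl group. The two alkyne carbons differ as drawn: C3 is bonded directly to the ring, and C4 carries a single hydrogen. The other molecule is dimethylborane, in which B1 bears two methyl groups beside H1, and nothing else. C4-C3, a triple bond in the alkyne, drops to a double bond. In the product, C4 now bears the dimethylboryl group, C3 bears the former H1 next to the furan ring, and the new double bond holds boron and the furan ring on opposite sides.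

For this reaction's class there is a card (the numbers of one class's reactions, counted together), made from 32 reactions that we computed ourselves; as drawn, each is a hydroboration of an alkyne by a free monomeric borane, boron and hydrogen adding to one side over four centres; without exception they pair a terminal alkyne with dimethylborane, or methoxyethyne with catecholborane; the card takes, of each reaction, the path that forms the new stereogenic double bond in the (E) form. The level is ωB97M-V/def2-TZVP//B3LYP-D3(BJ)/def2-SVP in the gas phase, the energies are electronic, and a barrier counts from the separated molecules. 1.6 kcal/mol is the card's median barrier, and 0.0 kcal/mol to 3.4 kcal/mol holds eight of ten of its barriers. On its own members, one left out at a time, the card's estimate errs by 1.6 kcal/mol on the mean and stays within two kcal/mol for 84% of them. Made without this reaction, the estimate is 1.6 kcal/mol. 4.3 kcal/mol is the barrier from this reaction's own calculation. Held against the range that eight in ten of the card's barriers fill, this barrier lies over its upper end. At 2.7 kcal/mol too low, the estimate's miss is larger than the card's mean error of 1.6 kcal/mol. At the saddle point, C4-B1 spans 1.74 Å to 1.82 Å over the card's middle eight tenths, is estimated at 1.77 Å and calculated at 1.72 Å; C3-H1 spans 1.85 Å to 1.97 Å over the card's middle eight tenths, is estimated at 1.87 Å and calculated at 1.87 Å; B1-H1 spans 1.23 Å to 1.25 Å over the card's middle eight tenths, is estimated at 1.25 Å and calculated at 1.26 Å.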